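Let us begin with what is drawn on the board, `C[C:3](=[CH2:8])[O:5][CH2:9]/[CH:2]=[CH:4]/Br`. C3 carries a methyl group, the methylene end C8 and the ether oxygen O5. O5 is bonded to the methylene carbon C9, C9 to C2, and C2 is doubly bonded to C4, the carbon that bears the bromine. In the product `C[C:3]([CH2:8][C@@H:4](Br)[CH:2]=[CH2:9])=[O:5]` the oxygen sits in a ketone and the bromine sits on a saturated carbon next to a vinyl group. To get there, C8-C4 forms and O5-C9 breaks. C3-O5 rises to a double bond, and C9-C2 rises to a double bond. C8-C3 drops to a single bond, and C2-C4 drops to a single bond. The reacting atoms form a ring of six atoms at the transition state, in a chair shape.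

What would one say from the structures alone? The forecaster reasoned that the methyl group on C3 should help the developing carbonyl. It thought that the bromine on C4 would slightly destabilise the allyl part, yet that it would be tolerated. The forecaster concluded that the barrier should be an ordinary one for this kind of rearrangement, somewhat eased by the methyl group. For the energy of reaction, the forecaster argued that the strong carbonyl would carry the step down in energy. It reasoned that a terminal alkene and a bromine moved to a saturated carbon would take a little of that back.

Now we need a convention for our energies: unless something else is named, an energy here is an electronic energy at ωB97M-V/def2-TZVP on geometries from B3LYP-D3(BJ)/def2-SVP in the gas phase, and a barrier is counted from the reactant at its lowest located minimum. For the climb to the saddle point we write down a barrier of 33.9 kcal/mol in electronic energy above the reactant at its lowest located minimum at ωB97M-V/def2-TZVP//B3LYP-D3(BJ)/def2-SVP in the gas phase. On that height, the blind forecast of 27.0 kcal/mol for the barrier in electronic energy above the reactant at its lowest located minimum at ωB97M-V/def2-TZVP//B3LYP-D3(BJ)/def2-SVP in the gas phase lies 6.9 kcal/mol under the calculated value. Across the whole step we have a reaction energy of -21.0 kcal/mol in electronic energy between the separate, relaxed molecules of the two sides at ωB97M-V/def2-TZVP//B3LYP-D3(BJ)/def2-SVP in the gas phase. The blind forecast of -18.0 kcal/mol for the reaction energy in electronic energy between the separate, relaxed molecules of the two sides at ωB97M-V/def2-TZVP//B3LYP-D3(BJ)/def2-SVP in the gas phase lies 3.0 kcal/mol over the calculated value.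

That barrier is one number among several for the same saddle point, and we walk through the kinds of energy. Zero-point energy is the vibrational energy that a molecule keeps even in its lowest vibrational state. With it included we get a barrier of 32.6 kcal/mol in electronic energy with zero-point energy above the reactant at its lowest located minimum at ωB97M-V/def2-TZVP//B3LYP-D3(BJ)/def2-SVP in the gas phase. The next kind gives a barrier of 32.1 kcal/mol in enthalpy above the reactant at its lowest located minimum at ωB97M-V/def2-TZVP//B3LYP-D3(BJ)/def2-SVP in the gas phase. Then comes a barrier of 33.7 kcal/mol in free energy (harmonic, 1 atm) above the reactant at its lowest located minimum at ωB97M-V/def2-TZVP//B3LYP-D3(BJ)/def2-SVP in the gas phase. With the other treatment of the low modes and the other standard state, the calculation gives a barrier of 33.3 kcal/mol in free energy (low modes after Grimme, 1 M) above the reactant at its lowest located minimum at ωB97M-V/def2-TZVP//B3LYP-D3(BJ)/def2-SVP in the gas phase.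

Last, we keep the geometries and change the level: on the geometries optimised at B3LYP-D3(BJ)/def2-SVP, the saddle point's and those of the minima on both sides, the barrier in electronic energy above the reactant at its lowest located minimum in the gas phase comes to 28.7 kcal/mol at B3LYP-D3(BJ)/def2-SVP, 30.8 kcal/mol at B3LYP/6-31G(d), 34.8 kcal/mol at M06-2X/def2-TZVP, 35.6 kcal/mol at ωB97X-D/def2-SVP and 33.9 kcal/mol at ωB97M-V/def2-TZVP.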